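The forecaster thought of the empty orbital on boron before anything else. The drawing in front of it is this: `CC(C)(C)[B:2](C)[CH2:8][C:4]#[N:3]>>CC(C)(C)[B:2](C)[N:3]=[C:4]=[CH2:8]`. As drawn, from left to right, this step is a 1,3 shift of boron from carbon to nitrogen in alpha-boryl nitriles.

What do the drawings themselves say? B2 carries a tert-butyl group, a methyl group and the methylene carbon C8. C8 is joined to C4, and C4 is tied to N3 by a triple bond. On the right of the arrow B2 is joined to N3, and C8, C4 and N3 form a chain of two double bonds. So B2-N3 forms and B2-C8 breaks, C8-C4 rises to a double bond, and C4-N3 drops to a double bond. The tert-butyl and methyl groups stay on boron in both drawings.

How could boron get from C8 to N3? The forecaster reasoned that the empty orbital on B2 should take up the lone pair of N3. It reasoned that the electron pair of B2-C8 should slide into the new carbon-carbon pi bond. The forecaster pictured B2 above the chain with about equal reach to C8 and N3.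

What would such a crossing cost? The forecaster reasoned that a linear nitrile would have to bend strongly before boron could reach N3. It expected this bending of a triple bond to be the main cost of the climb. It judged that the crossing should still be reachable by heat alone.

Where on the path would the saddle point fall? The forecaster assumed a strong bond from boron to nitrogen with pi donation into boron. It reasoned that this bond should bring the product close in energy to the reactant. It concluded that the saddle point should be central.

How long would the two changing bonds be at that point? The forecaster pictured B2-C8 stretched well beyond its normal length and still unsevered. It expected B2-N3 to be substantially formed and yet long against its final value.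

How high is the barrier in the calculation? The level is ωB97M-V/def2-TZVP//B3LYP-D3(BJ)/def2-SVP in the gas phase, the energies are given in electronic energy and a barrier is counted from the reactant at its lowest located minimum, unless something else is named. One set of structures, the saddle point and the minima on both sides as optimised at B3LYP-D3(BJ)/def2-SVP, gives a barrier in electronic energy above the reactant at its lowest located minimum in the gas phase of 26.6 kcal/mol at B3LYP-D3(BJ)/def2-SVP, 23.9 kcal/mol at M06-2X/6-31G(d), 24.9 kcal/mol at PBE0-D3(BJ)/def2-TZVP, 27.3 kcal/mol at ωB97X-D/def2-SVP and 26.7 kcal/mol at ωB97M-V/def2-TZVP. The blind forecast of 24.0 kcal/mol for the barrier in electronic energy above the reactant at its lowest located minimum at ωB97M-V/def2-TZVP//B3LYP-D3(BJ)/def2-SVP in the gas phase lies 2.7 kcal/mol under the calculated value. The step as drawn carries a reaction energy that comes to 0.5 kcal/mol in electronic energy between the reactant and the product, each at its lowest located minimum at ωB97M-V/def2-TZVP//B3LYP-D3(BJ)/def2-SVP in the gas phase. The path has a single stage.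

What do the optimised structures say of the two lengths? For the bond to C8 the calculation has a B2-C8 distance of 1.61 Å at the reactant end of the path and a B2-C8 distance of 2.11 Å at the transition state. The forecast of 2.05 Å for B2-C8 is 0.06 Å shorter than the calculated value and counts as a hit. For the bond to N3 the two values are a B2-N3 distance of 1.40 Å at the product end of the path and a B2-N3 distance of 1.69 Å at the transition state. The forecast of 1.80 Å for B2-N3 is 0.11 Å longer than the calculated value and counts as a hit. Against the forecaster's picture of about equal reach, however, B2 sits closer to N3 than to C8 at the transition state.

The remaining question needs a measure. By bond order is meant the Wiberg bond order in the IAO basis, by charge the IAO charge, at B3LYP-D3(BJ)/def2-SVP. How far have the bonds come at the saddle point? The optimised structure carries a B2-N3 bond order of 0.61 at the transition state and a B2-C8 bond order of 0.41. Beside them stand a C8-C4 bond order of 1.41 and a C4-N3 bond order of 2.19. B2-N3 has made 47% of its change in bond order, and B2-C8 has made 63% of its change in bond order. The two forming and breaking bonds have made 55% of their change in bond order on average. The computed structure has a synchronicity of 0.86 at the transition state. The blind forecast that the transition state would be central holds: the saddle point is central.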